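`C[BH-:5](C)[O+:2]=[CH:9]CC(F)F`

Start with the boron. B5 carries two methyl groups, the hydrogen H5 and a formal negative charge. Its neighbour O2 has a formal positive charge and a double bond to C9, and C9 bears one hydrogen and a methylene group leading to a carbon with two fluorines. You are looking at this step: `C[BH-:5](C)[O+:2]=[CH:9]CC(F)F>>C[B:5](C)[O:2][CH2:9]CC(F)F`. Which bonds must change? H5-C9 forms, B5-H5 breaks, and C9-O2 drops to a single bond. On the right, both formal charges are gone. The step drawn here, read from left to right, is a hydride shift from boron to carbon in the Lewis adduct of a borane and a carbonyl compound.

What can you forecast from the drawing alone? The forecaster reasoned that the separated charges would make the reactant a high-energy arrangement. It thought that moving H5 onto the cationic C9 would remove both charges. It judged B5-H5 a weak bond to give up and H5-C9 a strong one to gain. The reaction energy should therefore be negative. The forecaster thought the cyclic path would keep a real barrier in place. H5 should already be close to C9, and the cationic acceptor should help. The methyl groups on boron should push electron density toward the leaving hydrogen.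

So how high is the barrier? First, fix the convention: barriers are counted from the reactant at its lowest located minimum; unless something else is named they are given in electronic energy, in the gas phase, at ωB97M-V/def2-TZVP//B3LYP-D3(BJ)/def2-SVP. The calculation finds a barrier of 11.3 kcal/mol in electronic energy above the reactant at its lowest located minimum at ωB97M-V/def2-TZVP//B3LYP-D3(BJ)/def2-SVP in the gas phase. The blind forecast of 12.0 kcal/mol for the barrier in electronic energy above the reactant at its lowest located minimum at ωB97M-V/def2-TZVP//B3LYP-D3(BJ)/def2-SVP in the gas phase lies 0.7 kcal/mol over the calculated value and counts as a hit.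

Now walk away from the bare electronic energy, one kind at a time. Adding zero-point energy, you reach a barrier of 10.9 kcal/mol in electronic energy with zero-point energy above the reactant at its lowest located minimum at ωB97M-V/def2-TZVP//B3LYP-D3(BJ)/def2-SVP in the gas phase. The next stop is a barrier of 10.5 kcal/mol in enthalpy above the reactant at its lowest located minimum at ωB97M-V/def2-TZVP//B3LYP-D3(BJ)/def2-SVP in the gas phase. And the free energy of activation? It is the gap between the reactant and the saddle point, the quantity that enters a rate constant. With harmonic modes you have a barrier of 11.5 kcal/mol in free energy (harmonic, 1 atm) above the reactant at its lowest located minimum at ωB97M-V/def2-TZVP//B3LYP-D3(BJ)/def2-SVP in the gas phase. Switch the standard state and you read a barrier of 11.5 kcal/mol in free energy (harmonic, 1 M) above the reactant at its lowest located minimum at ωB97M-V/def2-TZVP//B3LYP-D3(BJ)/def2-SVP in the gas phase. Treating the low modes differently brings a barrier of 11.3 kcal/mol in free energy (low modes after Grimme, 1 atm) above the reactant at its lowest located minimum at ωB97M-V/def2-TZVP//B3LYP-D3(BJ)/def2-SVP in the gas phase. Switch the standard state once again and you have a barrier of 11.3 kcal/mol in free energy (low modes after Grimme, 1 M) above the reactant at its lowest located minimum at ωB97M-V/def2-TZVP//B3LYP-D3(BJ)/def2-SVP in the gas phase.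

What about the method itself? Keeping the structures of the saddle point and of the minima on both sides as B3LYP-D3(BJ)/def2-SVP gave them, the barrier in electronic energy above the reactant at its lowest located minimum in the gas phase is 11.8 kcal/mol at B3LYP-D3(BJ)/def2-SVP, 9.8 kcal/mol at PBE0-D3(BJ)/def2-TZVP, 11.1 kcal/mol at ωB97X-D/6-311+G(d,p), 11.2 kcal/mol at ωB97X-D/def2-TZVP and 11.3 kcal/mol at ωB97M-V/def2-TZVP. Now set each one beside the level that made the geometries. Going from B3LYP-D3(BJ)/def2-SVP to PBE0-D3(BJ)/def2-TZVP//B3LYP-D3(BJ)/def2-SVP, in electronic energy in the gas phase, lowers the barrier, counted from the reactant at its lowest located minimum, by 2.0 kcal/mol. Next, going from B3LYP-D3(BJ)/def2-SVP to ωB97X-D/6-311+G(d,p)//B3LYP-D3(BJ)/def2-SVP, in electronic energy in the gas phase, moves the barrier, counted from the reactant at its lowest located minimum, by 0.7 kcal/mol, which counts as about the same. Finally, going from B3LYP-D3(BJ)/def2-SVP to ωB97X-D/def2-TZVP//B3LYP-D3(BJ)/def2-SVP, in electronic energy in the gas phase, moves the barrier, counted from the reactant at its lowest located minimum, by 0.6 kcal/mol, which counts as about the same.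

Where does the step lead? The path ends with a reaction energy of -49.3 kcal/mol in electronic energy between the minima at the two ends of the path at ωB97M-V/def2-TZVP//B3LYP-D3(BJ)/def2-SVP in the gas phase. You also get a reaction energy of -49.3 kcal/mol in electronic energy between the minima at the two ends of the path at B3LYP-D3(BJ)/def2-SVP in the gas phase. The calculation adds a reaction energy of -49.1 kcal/mol in electronic energy between the separate, relaxed molecules of the two sides at ωB97M-V/def2-TZVP//B3LYP-D3(BJ)/def2-SVP in the gas phase. The blind forecast of -40.0 kcal/mol for the reaction energy in electronic energy between the separate, relaxed molecules of the two sides at ωB97M-V/def2-TZVP//B3LYP-D3(BJ)/def2-SVP in the gas phase lies 9.1 kcal/mol over the calculated value.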